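Look at this step with me: `COC(=O)Oc1cccc(-[n:4]2[n:6][n:3][c:8](C)[n:2]2)c1>>COC(=O)Oc1cccc([N-:4][N+:2]#[C:8]C)c1.[N:6]#[N:3]`.

The forecaster thought of the intact five-membered ring as something the step would have to pay to give up. Read the drawing along with that thought. The ring holds four nitrogens and one carbon. N4 carries the aryl ring, C8 carries the methyl group, and N2 stands between them. On the right of the arrow, N6 and N3 have left as dinitrogen, while N4, N2 and C8 remain as a chain of three atoms. The step drawn here, read from left to right, is a loss of dinitrogen from a 2,5-disubstituted tetrazole to a nitrile imine.

What would that cost? The forecaster reasoned that the barrier would have to pay for the loss of the intact ring and for disturbing two bonds at once. The new triple bond in dinitrogen and the bonding in the nitrile imine should repay only part of that. The forecaster judged the carbonate ester at the meta position of the aryl ring too remote to change much. From these costs it guessed a figure for the barrier.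

And the bonds? The forecaster expected them to stretch unevenly at the transition state. The forecaster mistook C8-N3 for the weaker bond, which in such a tetrazole is the nitrogen-nitrogen bond N4-N6, and reasoned that C8-N3 would stretch further. It argued that N4-N6 would trail, with N4 and its aryl group keeping their partner longer as the dinitrogen triple bond began to form. It guessed a length for each. The forecaster pictured both bonds as partly broken at that point. It concluded that the transition state should sit in the middle of the path.

Now to the calculation. How high is the climb? Barriers are counted from the minimum at the reactant end of the path; unless something else is named they are given in enthalpy, in the gas phase, at ωB97M-V/def2-TZVP//B3LYP-D3(BJ)/def2-SVP. For this tetrazole the calculation gives a 43.0 kcal/mol barrier in enthalpy above the minimum at the reactant end of the path at ωB97M-V/def2-TZVP//B3LYP-D3(BJ)/def2-SVP in the gas phase. The blind forecast of 39.0 kcal/mol for the barrier in enthalpy above the minimum at the reactant end of the path at ωB97M-V/def2-TZVP//B3LYP-D3(BJ)/def2-SVP in the gas phase was 4.0 kcal/mol too low. What about the whole step? It comes with a reaction energy of 15.6 kcal/mol in enthalpy between the minima at the two ends of the path at ωB97M-V/def2-TZVP//B3LYP-D3(BJ)/def2-SVP in the gas phase.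

Turn now to the geometry of the ring. What happens to the carbon-nitrogen bond? The optimised structures have a C8-N3 distance of 1.36 Å at the reactant end of the path and a C8-N3 distance of 1.77 Å at the transition state. The forecast of 2.05 Å for C8-N3 was 0.28 Å too long. And the nitrogen-nitrogen bond? Here you find an N4-N6 distance of 1.33 Å at the reactant end of the path and an N4-N6 distance of 2.19 Å at the transition state. The forecast of 1.80 Å for N4-N6 was 0.39 Å too short.

Lengths are one measure, and bond orders are another. The bond orders are of Wiberg's kind, in the IAO basis and the charges are IAO charges, at B3LYP-D3(BJ)/def2-SVP. Look at the two breaking bonds in these terms: the calculation has C8-N3 with a bond order of 0.54 at the transition state and N4-N6 with a bond order of 0.31. Now take two other bonds of the ring: you read C8-N2 with a bond order of 1.91 and N6-N3 with a bond order of 2.51.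

For charge, look at the atom that bears the aryl ring and a formal negative charge on the right of the drawing. You find 0.15 e on N4 at the reactant end of the path and -0.18 e on N4 at the transition state.

How does the path go? The path runs in one stage, with a synchronicity of 0.88 at the transition state. Along the path C8-N3 lags behind N4-N6. How far have the bonds come? C8-N3 has covered 59% of the way to its product bond order at the transition state, and N4-N6 has covered 76% of the way to its product bond order. On average the two breaking bonds stand at 67% of their change in bond order. The blind forecast that the transition state would be central does not hold: the saddle point is late.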